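The ring to keep in mind, at the saddle point of `[N-:9]=[N+:8]=[O:6].CCC[C:5]1=[CH:3]CCCC1>>CCC[C@:5]12CCCC[C@H:3]1[N:9]=[N:8][O:6]2`: O6, N8, N9, C3, C5 and back to O6, five reacting atoms. The step drawn here, read from left to right, is a 1,3-dipolar cycloaddition of nitrous oxide to an alkene.

Reading the drawing: the end oxygen O6 of the three-atom chain goes onto C5, the ring carbon that bears the propyl group, and the end nitrogen N9 goes onto C3, the ring carbon that bears a hydrogen. O6-C5 forms and N9-C3 forms. C5-C3 drops to a single bond, and O6-N8 drops to a single bond. The right-hand side has a new five-membered ring of O6, N8, N9, C3 and C5, fused to the six-membered carbon ring, with the propyl group on C5.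

The saddle point and the minima on both sides were optimised at B3LYP-D3(BJ)/def2-SVP in the gas phase. Every other level here is a single point on those structures. How high is the barrier at the level of the optimisation? What do the other levels give for this one saddle point? And how far does each of them stand from that first number?

Unless the sentence names something else, read every energy as electronic energy at B3LYP-D3(BJ)/def2-SVP in the gas phase and every barrier as measured from the separated molecules. The optimised saddle point gives the step a barrier that comes to 23.2 kcal/mol in electronic energy above the separated molecules at B3LYP-D3(BJ)/def2-SVP in the gas phase.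

Two of the single points leave out the dispersion term, and they differ from each other in basis set. One of them gives a barrier that comes to 27.5 kcal/mol in electronic energy above the separated molecules at B3LYP/6-31G(d)//B3LYP-D3(BJ)/def2-SVP in the gas phase. The other has a barrier that comes to 29.7 kcal/mol in electronic energy above the separated molecules at B3LYP/def2-SVP//B3LYP-D3(BJ)/def2-SVP in the gas phase. Next comes a change of basis set with the dispersion term kept. That single point yields a barrier that comes to 26.7 kcal/mol in electronic energy above the separated molecules at B3LYP-D3(BJ)/def2-TZVP//B3LYP-D3(BJ)/def2-SVP in the gas phase. The last single point uses another functional and another basis set. For this step it gives a barrier that comes to 27.9 kcal/mol in electronic energy above the separated molecules at ωB97X-D/6-311+G(d,p)//B3LYP-D3(BJ)/def2-SVP in the gas phase.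

Now the two ends of the path: what separates the fused product from the two starting molecules? The optimisation level gives a -8.9 kcal/mol reaction energy in electronic energy between the separate, relaxed molecules of the two sides at B3LYP-D3(BJ)/def2-SVP in the gas phase. In the same order as the barriers, the next single point has a -6.2 kcal/mol reaction energy in electronic energy between the separate, relaxed molecules of the two sides at B3LYP/6-31G(d)//B3LYP-D3(BJ)/def2-SVP in the gas phase. Its partner has a -2.3 kcal/mol reaction energy in electronic energy between the separate, relaxed molecules of the two sides at B3LYP/def2-SVP//B3LYP-D3(BJ)/def2-SVP in the gas phase. The change of basis set with the dispersion term kept brings a -4.0 kcal/mol reaction energy in electronic energy between the separate, relaxed molecules of the two sides at B3LYP-D3(BJ)/def2-TZVP//B3LYP-D3(BJ)/def2-SVP in the gas phase. The last single point brings a -12.2 kcal/mol reaction energy in electronic energy between the separate, relaxed molecules of the two sides at ωB97X-D/6-311+G(d,p)//B3LYP-D3(BJ)/def2-SVP in the gas phase.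

Back to the barrier, and to the shifts against the optimisation level, in the same order. Begin with the single point that leaves out the dispersion term and changes the basis set. Set against B3LYP-D3(BJ)/def2-SVP, B3LYP/6-31G(d)//B3LYP-D3(BJ)/def2-SVP raises the barrier, counted from the separated molecules, by 4.3 kcal/mol; both barriers are in electronic energy in the gas phase. Now the dispersion term on its own. At B3LYP-D3(BJ)/def2-SVP, in electronic energy, the D3(BJ) dispersion term lowers the barrier, counted from the separated molecules, by 6.5 kcal/mol. Next, the change of basis set with the dispersion term kept. Set against B3LYP-D3(BJ)/def2-SVP, B3LYP-D3(BJ)/def2-TZVP//B3LYP-D3(BJ)/def2-SVP raises the barrier, counted from the separated molecules, by 3.5 kcal/mol; both barriers are in electronic energy in the gas phase. Last, the change of functional and basis set at once. Set against B3LYP-D3(BJ)/def2-SVP, ωB97X-D/6-311+G(d,p)//B3LYP-D3(BJ)/def2-SVP raises the barrier, counted from the separated molecules, by 4.7 kcal/mol; both barriers are in electronic energy in the gas phase.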